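Which bonds are new and which are gone in the step `C[C:5]#[N+:3][CH-:7][C:4](Cc1ccccc1)=[CH2:2]>>C[C:5]1=[N:3][CH:7]=[C:4](Cc2ccccc2)[CH2:2]1`, and what does the calculation give for the step as a whole?

A methyl group sits on C5, the carbon at the end of the triple bond to N3. A benzyl group sits on C4, the inner carbon of the alkene whose outer end is the methylene carbon C2. Between these two reacting ends stands C7, which carries one hydrogen and the formal negative charge; its neighbour N3 carries the formal positive charge. The reactant `C=C([CH-][N+]#CC)Cc1ccccc1` is thus an open chain with two formal charges, and the product `CC1=NC=C(Cc2ccccc2)C1` is a neutral five-membered ring with one nitrogen. The step drawn here, read from left to right, is a 1,5-electrocyclisation of a C-vinyl nitrile ylide.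

On the product side, C5-C2 is the one new bond, and it closes the ring between the two ends of the chain. No bond breaks as drawn. C5-N3, a triple bond in the reactant, stands as a double bond in the product. C4-C2 drops to a single bond. C7-C4 rises to a double bond. Neither N3 nor C7 bears a formal charge in the product. The methyl group on C5 and the benzyl group on C4 stand on the two ring atoms bonded to C2.

Geometries, harmonic frequencies and energies are all computed at B3LYP-D3(BJ)/def2-SVP in the gas phase; in this class one molecule becomes another; both reaction energies are differences between the reactant and the product, each at its lowest located minimum, product side less reactant side; 298.15 K, every species an ideal gas at 1 atm. This step's reaction energy: -41.0 kcal/mol in electronic energy, -37.9 kcal/mol in free energy; the correction is +3.1 kcal/mol. The entropy term alone comes to +1.9 kcal/mol: as many molecules leave as entered, and what changes is mostly vibration; beside the entropy term stands +1.2 kcal/mol of zero-point energy and thermal enthalpy. Across all classes, over 14,077 computed steps in which one molecule becomes another (none larger than 26 non-hydrogen atoms), 0.0 kcal/mol is the median correction, and from -1.7 kcal/mol to +2.8 kcal/mol lie four in five; where no class is known, nothing is added to the electronic reaction energy; keep a margin of 2.8 kcal/mol. +3.4 kcal/mol is the median correction of 99 counted steps of this one class; four in five of them lie from +2.6 kcal/mol to +4.0 kcal/mol; the step told here stands inside that range. The reaction energy in free energy of a further step of this class is estimated by its electronic reaction energy plus 3.4 kcal/mol, the margin being 0.8 kcal/mol, as far as that range reaches from the median; a margin here is on the correction alone, not on the reaction energy's own accuracy. Worked on this step, the rule by the count of molecules keeps -41.0 kcal/mol; computed: -37.9 kcal/mol; 3.1 kcal/mol apart, outside the count's margin of 2.8 kcal/mol. Worked with the class's median, -41.0 kcal/mol plus 3.4 kcal/mol comes to -37.6 kcal/mol, 0.3 kcal/mol from the computed -37.9 kcal/mol, inside the class's margin of 0.8 kcal/mol; the nearer estimate is the class's. On the same geometries the more reliable ωB97M-V/def2-TZVP gives this step an electronic reaction energy of -50.3 kcal/mol.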